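Hydrogen member: `[CH:7]#[N+:8][O-:4].COc1ccc(C[C:9]#[CH:6])cc1>>COc1ccc(C[c:9]2[cH:7][n:8][o:4][cH:6]2)cc1`. Methyl member: `C[C:7]#[N+:8][O-:4].COc1ccc(C[C:9]#[CH:6])cc1>>COc1ccc(C[c:9]2[c:7](C)[n:8][o:4][cH:6]2)cc1`. Each of the two reactions drawn here, read from left to right, is a 1,3-dipolar cycloaddition of a nitrile oxide to an alkyne.

The alkyne is the same in both reactions: a terminal alkyne whose triple bond joins C9 to C6. C6 carries a hydrogen atom, and C9 carries a methylene group that links it to a benzene ring with a methoxy group in the para position. The benzene ring, the methoxy group and the methylene group take part in no bond change as drawn. The other molecule in each reaction is a nitrile oxide with the chain C7, N8, O4: C7 is triply bonded to N8, N8 bears a formal positive charge, and O4, singly bonded to N8, bears a formal negative charge. In both the hydrogen member and the methyl member, two bonds form. C7-C9 forms between the carbon end of the nitrile oxide and the inner alkyne carbon, and O4-C6 forms between the oxygen and the terminal alkyne carbon. Neither reaction breaks a bond as drawn. The two members differ in one group, the substituent on C7: a hydrogen atom in the hydrogen member, a methyl group in the methyl member. That group sits directly on a reacting atom: C7 is one end of the new C7-C9 bond. Each product is an isoxazole, a five-membered ring of O4, N8, C7, C9 and C6 in which O4 and N8 remain bonded to each other. C9 bears the methylene link to the methoxy-substituted benzene ring, and C6 keeps its hydrogen atom. At C7, the product of the hydrogen member has a hydrogen atom, the product of the methyl member a methyl group.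

A barrier means, for both members, the height above the separated molecules; the geometries come from B3LYP-D3(BJ)/def2-SVP for both kinds of energy, the harmonic frequencies from the same level; no lower barrier is named where the two lie within 1.0 kcal/mol; every barrier below is computed at B3LYP-D3(BJ)/def2-SVP in the gas phase; zero-point-corrected means that the zero-point energy of the harmonic vibrations is added to the electronic energy. In electronic energy the calculation gives 11.3 kcal/mol for the hydrogen member and 10.5 kcal/mol for the methyl member; with 0.8 kcal/mol between the two, the barriers are too close to call. The hydrogen member comes to a barrier of 12.6 kcal/mol in the zero-point-corrected energy, the methyl member to one of 11.5 kcal/mol: the two lie 1.1 kcal/mol apart, and the methyl member has the lower barrier. The change from electronic energy to the zero-point-corrected energy moves the hydrogen member's barrier by +1.3 kcal/mol and the methyl member's by +1.0 kcal/mol; the gap between the two, counted as the methyl member's barrier less the hydrogen member's, changes from -0.8 kcal/mol to -1.1 kcal/mol, by 0.3 kcal/mol. With 101 pairs of 82 reactions of this class counted, a barrier's move has a median size of 0.6 kcal/mol, a gap's move one of 0.2 kcal/mol, and eight of ten gaps move by no more than 0.4 kcal/mol; the order that is called in electronic energy, in 51 pairs, stands in the zero-point-corrected energy in 49, is turned round in none and is too close to call in 2; the count takes in this pair too. Turning to a further pair of the class, the gap in electronic energy carries over to the zero-point-corrected energy as it is, within 0.4 kcal/mol in eight cases of ten; the barriers themselves move at least twice as far: 0.6 kcal/mol in the median against 0.2 kcal/mol; how true the harmonic treatment is lies outside these numbers. Here the gap moves by 0.3 kcal/mol, which is within the allowance of 0.4 kcal/mol; in electronic energy the two are too close to call; in the zero-point-corrected energy the methyl member has the lower barrier.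

How often such an estimate holds was counted on some computed cases of the class; for further cases it may hold less often.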